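The forecaster could see the structures of one reaction: `COC(=O)[C@:5]12C[C@H](OC)[C@H:7]([CH:1]=[CH:3]1)[O:4][C:6]2=O>>COC(=O)[C:5]1=[CH:3][CH:1]=[CH:7][C@@H](OC)C1.O=[C:6]=[O:4]`. It also knew which bonds change, the level, the medium and what was asked. It could see nothing of the calculation: neither an energy, a length nor a bond order.

What does the drawing itself say? The step drawn here, read from left to right, is a retro-Diels-Alder loss of carbon dioxide from the bicyclic adduct of a 2-pyrone and an alkene. C5 carries the ester group and is bonded to C3 and C6. C7 is bonded to C1 and O4, and also to the carbon that bears the methoxy group. C1 and C3 share the double bond of the reactant. C6 bears a carbonyl oxygen and links C5 to O4, and this bridge leaves as carbon dioxide. Two bonds break: C5-C6 and C7-O4. C5-C3 rises to a double bond, C1-C7 rises to a double bond, O4-C6 rises to a double bond, and C3-C1 drops to a single bond.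

Where on the path should the saddle point lie? The forecaster reasoned that the loss of a very stable small molecule would give the step a strong driving force. It expected the remaining ring to carry a conjugated diene, and that diene should conjugate with the ester group on C5. The forecaster concluded that the transition state should be central.

How far should the two breaking bonds stretch? The forecaster thought that C7-O4 would be well on its way to breaking because its oxygen was joining the carbon dioxide. It reasoned that the ester group could support developing radical or anionic character at C5. C5-C6 should therefore be substantially stretched as well. The forecaster judged that C5-C6 should be slightly the longer of the two because a carbon-carbon single bond would start longer. It guessed one distance for each bond.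

How high should the barrier be? The forecaster reasoned that the ester group at the bridgehead and the gain of conjugation should lower the barrier somewhat. It guessed a single value for the enthalpy of activation.

What does the calculation make of the carbon-carbon bond? The optimised structures have C5-C6 measuring 1.54 Å at the reactant end of the path and C5-C6 measuring 1.84 Å at the transition state. The forecast of 2.22 Å for C5-C6 came out 0.38 Å too long.

And the carbon-oxygen bond? Here the optimised structures have C7-O4 measuring 1.45 Å at the reactant end of the path and C7-O4 measuring 2.09 Å at the transition state. The forecast of 2.02 Å for C7-O4 came out 0.07 Å too short, which counts as a hit. The guess that C5-C6 would be the longer of the two at the transition state did not hold.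

How far has each bond come at the saddle point? The charges are IAO charges and the bond orders are of Wiberg's kind, in the IAO basis, at B3LYP-D3(BJ)/def2-SVP. A bond order of 0.54 for C5-C6 at the transition state stands beside a bond order of 0.31 for C7-O4. C5-C6 has made 41% of its change in bond order, and C7-O4 has made 66% of its change in bond order. At the transition state, C7-O4 is further along than C5-C6. The two breaking bonds have made 53% of their change in bond order on average at the transition state. On where the saddle point lies along the path, the blind forecast that the transition state would be central holds: the saddle point is central.

What happens in the rest of the reacting ring? The saddle point shows a bond order of 1.24 for C5-C3 at the transition state and a bond order of 1.40 for C1-C7, beside a bond order of 1.47 for C3-C1. The departing unit has a bond order of 1.51 for O4-C6. As to the sequence, along the path the bonds change in one stage, and along the path C5-C6 lags behind C7-O4. The calculation also reports a synchronicity of 0.76 at the transition state.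

What remains is the energy. Unless something else is named, an energy here is an enthalpy at ωB97M-V/def2-TZVP on geometries from B3LYP-D3(BJ)/def2-SVP in the gas phase, and a barrier is counted from the minimum at the reactant end of the path. The two ends of the path are separated by a reaction energy in enthalpy between the minima at the two ends of the path at ωB97M-V/def2-TZVP//B3LYP-D3(BJ)/def2-SVP in the gas phase that comes to -13.7 kcal/mol.

How high is the climb between them? The barrier in enthalpy above the minimum at the reactant end of the path in the gas phase, always with the saddle point and the minima on both sides as optimised at B3LYP-D3(BJ)/def2-SVP, comes to 26.2 kcal/mol at B3LYP-D3(BJ)/def2-SVP, 32.9 kcal/mol at M06-2X/6-311+G(d,p), 33.6 kcal/mol at M06-2X/def2-TZVP, 33.6 kcal/mol at ωB97X-D/def2-SVP and 33.1 kcal/mol at ωB97M-V/def2-TZVP. The blind forecast of 28.0 kcal/mol for the barrier in enthalpy above the minimum at the reactant end of the path at ωB97M-V/def2-TZVP//B3LYP-D3(BJ)/def2-SVP in the gas phase came out 5.1 kcal/mol too low.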